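Two carbonyl carbons stand at the two ends of a peroxide link in this single molecule, and the groups on them can be read straight from the drawing: `C=[C:2](C)[C:7](=O)OO[C:1](N)=[O:6]>>C=[C:2](C)[C:1]1(N)OO[C:7](=O)[O:6]1`. The class of this step gathers steps that start from one molecule, drawn from two public data sets and recomputed alike, in each of which, as here, a carbon-carbon bond forms, a carbon-oxygen bond forms, a carbon-carbon bond breaks and a carbon-oxygen double bond becomes a single bond. For the class it counts which bonds change and which of them share an atom, nothing else in the molecule; no member has more than 10 non-hydrogen atoms. On one end, C7 carries its carbonyl oxygen, one peroxide oxygen and C2, an alkene carbon that bears a methyl group and a terminal methylene group; this end is a methacryloyl group. On the other end, C1 carries O6 as its carbonyl oxygen, the other peroxide oxygen and an amino group; this end is a carbamoyl group. In the reactant, C2 is bonded to C7 alone among the reacting atoms, and O6 to C1 alone. C7-C2 breaks, and the new bond C1-C2 joins the alkene carbon to the carbamoyl carbon. C7-O6 forms, so that O6 links C1 and C7, and C1-O6 drops to a single bond. At the saddle point C1, C2, C7 and O6 form a ring of four atoms. New in the product is a five-membered ring, made of C1, the two peroxide oxygens, C7 and O6. C1 in that ring bears the amino group and the alkene fragment through C2, and its other two bonds go to O6 and a peroxide oxygen. C7 now bears three oxygens: its carbonyl oxygen, O6 and the other peroxide oxygen. Gas phase, electronic energies, barriers from the minimum at the reactant end of the path; the geometries come from B3LYP-D3(BJ)/def2-SVP. 78.5 kcal/mol at B3LYP/def2-SVP, 77.4 kcal/mol at B3LYP-D3(BJ)/def2-SVP: this step's barrier moves by -1.1 kcal/mol between the two. Of its class 119 steps are computed alike: for them that move has a median of -0.1 kcal/mol, and eight of ten lie between -1.0 kcal/mol and +0.4 kcal/mol: this step lies under the lower end of that span. The class's median move is small, -0.1 kcal/mol, so it is the allowance that counts; take the barrier at B3LYP/def2-SVP of a next step computed alike and add the median of its class; the barrier at B3LYP-D3(BJ)/def2-SVP should lie within 0.9 kcal/mol of that: the sum lay that near in eight of ten or more of the steps counted. Taken as it is, this step's barrier at B3LYP/def2-SVP misses the one at B3LYP-D3(BJ)/def2-SVP by 1.1 kcal/mol; once the median is added the distance is 1.0 kcal/mol (the sum: 78.4 kcal/mol): outside the allowance. This step belongs to the 119 steps counted.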